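`[H]/N=[C:6](/C)[N:2](C)[CH:4]=[C:1]=C`

Four atoms make up the ring at the saddle point of this step: C6, N2, C4 and C1. Here is the step as we draw it on the board: `[H]/N=[C:6](/C)[N:2](C)[CH:4]=[C:1]=C>>[H]/N=[C:6](/C)[C:1](=C)/[CH:4]=[N:2]/C`. Let us read the two sides slowly. On the left, N2 carries a methyl group and is bonded to two carbons: C6, the imine carbon that also bears a methyl group, and C4, which starts the three-carbon chain with its two double bonds. On the right, C6 is bonded to C1, C1 keeps its methylene end, and C4 is double-bonded to N2, which still carries its methyl group.

So C6-C1 forms and N2-C6 breaks. N2-C4 rises to a double bond, and C4-C1 drops to a single bond.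

We optimise the saddle point and the minima on both sides at B3LYP-D3(BJ)/def2-SVP, and every other level here is a single point on those geometries. How high is this saddle point, and what separates the two ends of the path? How far do those numbers differ from level to level?

One convention goes on the board: what follows is electronic energy at B3LYP-D3(BJ)/def2-SVP in the gas phase wherever nothing else is named, with each barrier counted from the minimum at the reactant end of the path. The calculation gives a barrier in electronic energy above the minimum at the reactant end of the path at B3LYP-D3(BJ)/def2-SVP in the gas phase that comes to 47.7 kcal/mol. For the whole step we write down a reaction energy of -15.6 kcal/mol in electronic energy between the minima at the two ends of the path at B3LYP-D3(BJ)/def2-SVP in the gas phase.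

Now we take the dispersion term away, and the saddle point carries a barrier in electronic energy above the minimum at the reactant end of the path at B3LYP/def2-SVP//B3LYP-D3(BJ)/def2-SVP in the gas phase that comes to 47.7 kcal/mol. Beside it we note a reaction energy of -16.0 kcal/mol in electronic energy between the minima at the two ends of the path at B3LYP/def2-SVP//B3LYP-D3(BJ)/def2-SVP in the gas phase. At B3LYP-D3(BJ)/def2-SVP, in electronic energy, the D3(BJ) dispersion term moves the barrier, counted from the minimum at the reactant end of the path, by 0.1 kcal/mol, which counts as about the same.

Two levels remain. The first of them delivers a barrier in electronic energy above the minimum at the reactant end of the path at M06-2X/def2-TZVP//B3LYP-D3(BJ)/def2-SVP in the gas phase that comes to 51.3 kcal/mol. For the two ends of the path we write a reaction energy of -14.4 kcal/mol in electronic energy between the minima at the two ends of the path at M06-2X/def2-TZVP//B3LYP-D3(BJ)/def2-SVP in the gas phase. Set against B3LYP-D3(BJ)/def2-SVP, M06-2X/def2-TZVP//B3LYP-D3(BJ)/def2-SVP raises the barrier, counted from the minimum at the reactant end of the path, by 3.6 kcal/mol, both in electronic energy in the gas phase.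

The last level brings a barrier in electronic energy above the minimum at the reactant end of the path at ωB97M-V/def2-TZVP//B3LYP-D3(BJ)/def2-SVP in the gas phase that comes to 49.7 kcal/mol. Next to it goes a reaction energy of -16.7 kcal/mol in electronic energy between the minima at the two ends of the path at ωB97M-V/def2-TZVP//B3LYP-D3(BJ)/def2-SVP in the gas phase. Set against B3LYP-D3(BJ)/def2-SVP, ωB97M-V/def2-TZVP//B3LYP-D3(BJ)/def2-SVP raises the barrier, counted from the minimum at the reactant end of the path, by 2.0 kcal/mol, both in electronic energy in the gas phase.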